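In `CC(=O)[N-:6]/[N+:7](C)=[N:5]/C.COC[CH:1]=[CH2:3]>>COC[C@H:1]1[N:6](C(C)=O)[N:7](C)[N:5](C)[CH2:3]1`, an acetyl group and a formal negative charge sit on N6, a methyl group and a formal positive charge sit on the central N7, and a methyl group sits on N5. On the alkene, C1 carries the methoxymethyl group and C3 is a methylene end.

As drawn, from left to right, this step is a 1,3-dipolar cycloaddition of an azimine to an alkene.

Two bonds form in the same step, N5-C3 and N6-C1. N5-N7 drops to a single bond, and C3-C1 drops to a single bond. The drawn product holds a five-membered ring of three nitrogen atoms and two carbon atoms.

From these structures, the forecaster reasoned that the acetyl group would spread the negative charge on N6 and stabilise the dipole. That stabilisation should raise the barrier. The forecaster judged the pairing of N6 with C1 and of N5 with C3 to be electronically awkward. That pairing should also lift the barrier a little. For the overall energy change, the forecaster reasoned that trading two pi bonds for two carbon-nitrogen single bonds would release energy. It expected that release to be tempered by two costs. The dipole would lose the acyl conjugation of its nitrogen anion, and the product should suffer repulsion between the lone pairs of two adjacent nitrogen-nitrogen single bonds.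

Energies are given in electronic energy at ωB97M-V/def2-TZVP//B3LYP-D3(BJ)/def2-SVP in the gas phase, unless something else is named, and a barrier is counted from the separated molecules. The calculation arrives at a barrier in electronic energy above the separated molecules at ωB97M-V/def2-TZVP//B3LYP-D3(BJ)/def2-SVP in the gas phase that comes to 12.2 kcal/mol. On the height of this climb, the blind forecast of 20.0 kcal/mol for the barrier in electronic energy above the separated molecules at ωB97M-V/def2-TZVP//B3LYP-D3(BJ)/def2-SVP in the gas phase came out 7.8 kcal/mol too high.

A second starting point is the reactant end of the path, with a barrier in electronic energy above the complex of the two partners at ωB97M-V/def2-TZVP//B3LYP-D3(BJ)/def2-SVP in the gas phase that comes to 21.3 kcal/mol. For the distance between the two zeros, counted from the complex of the two partners the barrier in electronic energy at B3LYP-D3(BJ)/def2-SVP in the gas phase is 11.7 kcal/mol higher than counted from the separated molecules. One caution: in a basis of this size each partner borrows the other's basis functions once the two are close, which lowers the complex and the transition state by a few kcal/mol against the separated molecules (basis-set superposition).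

Next comes the level of theory, with the structures left as they stand.

On the geometries optimised at B3LYP-D3(BJ)/def2-SVP, the saddle point's and those of the minima on both sides, the barrier in electronic energy above the separated molecules in the gas phase comes to 3.6 kcal/mol at B3LYP-D3(BJ)/def2-SVP, 6.8 kcal/mol at M06-2X/6-31G(d), 2.6 kcal/mol at PBE0-D3(BJ)/def2-SVP, 6.4 kcal/mol at ωB97X-D/def2-SVP and 12.2 kcal/mol at ωB97M-V/def2-TZVP. Two of these values can also be read as shifts from the level of the geometry. In electronic energy in the gas phase, the change from B3LYP-D3(BJ)/def2-SVP to M06-2X/6-31G(d)//B3LYP-D3(BJ)/def2-SVP raises the barrier, counted from the separated molecules, by 3.2 kcal/mol. Likewise, in electronic energy in the gas phase, the change from B3LYP-D3(BJ)/def2-SVP to ωB97X-D/def2-SVP//B3LYP-D3(BJ)/def2-SVP raises the barrier, counted from the separated molecules, by 2.8 kcal/mol.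

What remains is where the step leads. The step delivers a -53.8 kcal/mol reaction energy in electronic energy between the separate, relaxed molecules of the two sides at ωB97M-V/def2-TZVP//B3LYP-D3(BJ)/def2-SVP in the gas phase. The blind forecast of -22.0 kcal/mol for the reaction energy in electronic energy between the separate, relaxed molecules of the two sides at ωB97M-V/def2-TZVP//B3LYP-D3(BJ)/def2-SVP in the gas phase came out 31.8 kcal/mol too high. The path itself shows a -31.9 kcal/mol reaction energy in electronic energy between the minima at the two ends of the path at ωB97M-V/def2-TZVP//B3LYP-D3(BJ)/def2-SVP in the gas phase. The level of the geometry returns a -28.3 kcal/mol reaction energy in electronic energy between the minima at the two ends of the path at B3LYP-D3(BJ)/def2-SVP in the gas phase.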